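Both members share one skeleton. The methyl member is `C[C:3](C[CH:8]=[O:4])([OH:5])[CH2:2]O`, the 1-aminoethyl member is `CC(N)[C:3](C[CH:8]=[O:4])([OH:5])[CH2:2]O`. In each reactant C3 is a carbinol carbon that bears the hydroxyl group O5-H5, the hydroxymethyl carbon C2, a methylene group that links it to the aldehyde carbon C8, and the group that varies. Set beside the product, the reactant shows what changes: C3-C2 breaks and C2-C8 forms, O5-H5 breaks and O4-H5 forms, C3-O5 rises to a double bond, and C8-O4 drops to a single bond. The varied group sits directly on C3, an atom that gives up one bond, and it is one atom removed from O5. At the saddle point the reacting atoms form a ring of six atoms in both members.

The forecaster reasoned that the methyl group would neither help nor hinder the transition state. It reasoned that the branched 1-aminoethyl group should make the surroundings of C3 tighter in the reactant, and that the flattening of C3 toward a ketone would relieve this. The forecaster thought the weightier effect would be the amino group next to C3, whose nitrogen-bound hydrogen could reach O5 and stabilise it as negative charge gathered there. The same contact was thought to help the reactant too, but the forecaster judged the oxygen of the transition state to be the better partner for it. It therefore expected the 1-aminoethyl member to have the lower barrier, by a moderate gap.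

For what follows, unless something else is named, an energy here is an electronic energy at B3LYP-D3/TZVP in the gas phase, and a barrier is counted from the reactant as the data set optimised it on its own. The energies are the RGD1 data set's own, at B3LYP-D3/TZVP; the set assigned each saddle point to its reaction with a trained classifier and reports no path followed from any of them at a DFT level; bond orders and charges are ours, at B3LYP-D3(BJ)/def2-SVP on the data set's geometries. On which member has which barrier, the blind forecast that the 1-aminoethyl member would have the lower barrier does not hold: the barrier in electronic energy at B3LYP-D3/TZVP in the gas phase (above the reactant as the data set optimised it on its own) for the 1-aminoethyl member, 64.3 kcal/mol, is higher than that for the methyl member, 62.2 kcal/mol. As for the size of the difference: the blind forecast of 3.0 kcal/mol for the gap by which the 1-aminoethyl member would lie below the other, both barriers taken in electronic energy at B3LYP-D3/TZVP in the gas phase (above the reactant as the data set optimised it on its own), came out 5.1 kcal/mol too large. Stated from one member to the other, the barrier in electronic energy at B3LYP-D3/TZVP in the gas phase (above the reactant as the data set optimised it on its own) of the 1-aminoethyl member lies 2.1 kcal/mol above that of the methyl member.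

The bond to ask about next is the one that C3 gives up. The optimised saddle points show that C3-C2 at the transition state of the methyl member, 2.33 Å, and C2-C3 at the transition state of the 1-aminoethyl member, 2.36 Å, are about the same. For the bond that takes up C2 at the aldehyde carbon, C2-C8 at the transition state of the methyl member, 2.13 Å, and C8-C2 at the transition state of the 1-aminoethyl member, 2.14 Å, are about the same. The hydrogen H5 sits between the two oxygen atoms: O5-H5 at the transition state of the methyl member, 1.05 Å, and that bond at the transition state of the 1-aminoethyl member, 1.05 Å, are about the same, and O4-H5 at the transition state of the methyl member, 1.51 Å, and that bond at the transition state of the 1-aminoethyl member, 1.51 Å, are about the same.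

For how far each bond has changed, the bond orders are of Wiberg's kind, in the IAO basis, at B3LYP-D3(BJ)/def2-SVP on the data set's geometries. Within the methyl member, at the transition state of the methyl member, C3-C2 is further along than C2-C8, and at the transition state of the methyl member, C2-C8 is further along than O5-H5. For its two bonds to hydrogen, at the transition state of the methyl member, O5-H5 and O4-H5 are about equally far along. Within the other member, at the transition state of the 1-aminoethyl member, C2-C3 is further along than C8-C2, and at the transition state of the 1-aminoethyl member, C8-C2 is further along than O5-H5; likewise at the transition state of the 1-aminoethyl member, O5-H5 and O4-H5 are about equally far along. Averaged over the four bonds, the mean share of their change in bond order that the four forming and breaking bonds have made at the transition state of the methyl member, 40%, and that at the transition state of the 1-aminoethyl member, 40%, are about the same, and the transition state is central in both members. On the evenness of the changes, the synchronicity at the transition state of the methyl member, 0.75, and that at the transition state of the 1-aminoethyl member, 0.74, are about the same. The product sides remain: the reaction energy in electronic energy at B3LYP-D3/TZVP in the gas phase (between the molecules of the two sides, each as the data set optimised it on its own) for the methyl member, -7.5 kcal/mol, is lower than that for the 1-aminoethyl member, -4.8 kcal/mol.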